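Chlorine and hydrogen sit on the two ends of the triple bond in chloroacetylene, `Cl[C:8]#[CH:6]`, while a methyl group and two chlorines sit on the boron of methyldichloroborane, `C[B:2](Cl)[Cl:9]`. The product side of the drawing holds a single molecule, `C[B:2](Cl)/[CH:6]=[C:8](/Cl)[Cl:9]`. As drawn, from left to right, this step is a haloboration of an alkyne, boron and the halogen adding to one side over four centres. In the labels, C6 is the alkyne carbon with the hydrogen, C8 is the alkyne carbon with the chlorine, B2 is the boron, and Cl9 is one of the two chlorines on that boron. The product is a vinylborane whose terminal carbon bears two chlorines. Two bonds are new on the product side, C6-B2 and C8-Cl9, and one is gone, B2-Cl9. C6-C8 is drawn triple on the reactant side and double on the product side. Cl9 ends on the carbon that already bears a chlorine, and boron ends on the carbon that bears the hydrogen. The boron of the product is bonded to the vinyl carbon C6 in place of Cl9. The two reaction energies told here are taken between the separate, relaxed molecules of the two sides, as the product side's energy less the reactant side's; energies, geometries and harmonic frequencies alike come from B3LYP-D3(BJ)/def2-SVP, gas phase; throughout this class two molecules become one. This step has an electronic reaction energy of -25.4 kcal/mol; with zero-point energy it stands at -22.8 kcal/mol: a correction of +2.6 kcal/mol. Every vibration keeps some energy even at absolute zero, its zero-point energy; where two molecules join, part of their translation and rotation turns into new vibrations, which add to the product side's zero-point energy. Taking every class together, over 22,029 computed steps in which two molecules become one, none larger than 28 non-hydrogen atoms, the corrections centre on a median of +4.5 kcal/mol, with four in five between +3.4 kcal/mol and +5.6 kcal/mol; without a class to go by, the estimate is the electronic reaction energy plus 4.5 kcal/mol, give or take 1.1 kcal/mol. That margin comes from the classes counted, most of them cycloadditions, and holds less often outside them. In this one class 62 steps are counted: median correction +2.7 kcal/mol, four fifths of them between +2.4 kcal/mol and +3.1 kcal/mol; the step told here stands inside that range. The finer rule puts the reaction energy with zero-point energy of a further step of the class at its electronic reaction energy plus 2.7 kcal/mol, margin 0.4 kcal/mol (how far that range reaches from its median); what the margin covers is the correction's spread, not the error of a reaction energy. Worked on this step, the rule by the count of molecules gives -20.9 kcal/mol; computed: -22.8 kcal/mol; 1.9 kcal/mol apart, outside the count's margin of 1.1 kcal/mol. With the class known, -25.4 kcal/mol plus 2.7 kcal/mol comes to -22.7 kcal/mol, which leaves 0.1 kcal/mol to the computed -22.8 kcal/mol, inside the class's margin of 0.4 kcal/mol; on this step the class's rule is the closer of the two.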